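A: The forecaster could see the structures, the bonds that change, the level, the medium and what was asked, and it could see no number of the calculation. The reaction as drawn is `c12-c3c(OC[C@H](Cn2c2cc(C(=O)O)ccc2c1C1CCCCC1)[N:6](CC(=O)N(C)C)CCC[CH2:9][Br:8])cccc3>>C1CCCC(C1)c1c2c(cc(C(O)=O)cc2)n2c1-c1c(OC[C@@H]([N+:6]3(CC(=O)N(C)C)[CH2:9]CCC3)C2)cccc1.[Br-:8]`.

B: What kind of step is that?

A: The step is a displacement of bromide by an amine of the same chain, which closes a ring.

B: What can be read off the structures?

A: N6 carries a methylene linked to the dimethylamide group, the bromobutyl chain and a ring carbon of the polycycle. The product holds a five-membered ring with a formal positive charge on nitrogen, beside a bromide ion. N6-C9 forms and C9-Br8 breaks.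

B: How did the forecaster reason toward the barrier?

A: The forecaster reasoned that charge would separate in this step. It argued that in the gas phase only the molecule itself would stabilise that separation. Bromide should be a good leaving group, and the four-carbon tether should reach the back of the carbon-bromine bond. Against that, the amide carbonyl should weaken N6 as a nucleophile. The polar amide group and the aromatic framework might offset part of this. The reactant would keep some of that attraction as well.

B: And the two changing bonds at the saddle point?

A: The forecaster expected charge separation to develop late in the gas phase. C9-Br8 should therefore be strongly stretched. N6-C9 should be fairly advanced, but it should remain clearly longer than a finished ammonium bond. The forecaster reasoned that the bent approach of the tether would favour a compact distance.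

B: Which calculation answers these questions?

A: The source of the coordinates and energies is OrbMol v2, which is a neural network potential. The measure is gas-phase electronic energy, from the reactant-side minimum.

B: What is the barrier?

A: The calculation finds a 27.8 kcal/mol barrier. The blind forecast of 24.0 kcal/mol for the barrier lies 3.8 kcal/mol under the calculated value. The path started from one initial conformer.

B: And the balance between the two sides?

A: The same calculation adds a 4.3 kcal/mol reaction energy, between the minima at either end, the products staying together as an ion pair.

B: How far have the bonds changed at the saddle point?

A: Bond orders are of Wiberg's kind, by GFN2-xTB. The saddle point carries an N6-C9 bond order of 0.37 at the saddle point beside a C9-Br8 bond order of 0.49.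

B: Now the lengths, with the carbon-bromine bond.

A: The optimised structures give a C9-Br8 distance of 1.95 Å at the path's start and C9-Br8 measuring 2.59 Å in the transition state. The guess of 2.55 Å for C9-Br8 is 0.04 Å shorter than the calculated value.

B: And N6-C9?

A: The computed structures pair N6-C9 measuring 1.54 Å at the path's product end with N6-C9 measuring 2.00 Å in the transition structure. The forecast of 2.02 Å for N6-C9 is 0.02 Å longer than the calculated value. The potential imitates ωB97M-V in def2-TZVPD. The uphill reaction energy belongs to the gas phase. A polar solvent stabilises the ammonium and bromide ions, and there such a ring closure runs downhill.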